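Two dienes, one aldehyde, one spot of difference. The aldehyde `O=CCc1c(F)c(F)c(F)c(F)c1F` carries a pentafluorophenyl ring on the carbon next to its carbonyl, and it meets the diene `C=C/C=C/Cl` in the chloro member and the diene `C=C/C=C/C(F)(F)F` in the trifluoromethyl member. The chloro reaction is drawn as `Cl/[CH:4]=[CH:9]/[CH:2]=[CH2:1].Fc1c(F)c(F)c(C[CH:7]=[O:6])c(F)c1F>>Fc1c(F)c(F)c(C[C@@H:7]2[CH2:1][CH:2]=[CH:9][C@@H:4](Cl)[O:6]2)c(F)c1F`. The new bonds are C1-C7 and C4-O6, and they close a ring. The changed group sits directly on C4, an atom that gains a bond.

The forecaster reasoned that the diene would act as the electron-rich partner and the aldehyde as the electron-poor one. It reasoned that positive charge would gather on C4 at the transition state. The forecaster thought that lone pairs on chlorine would stabilise that charge. The forecaster argued that a trifluoromethyl group would have no such lone pairs and would destabilise the charge. The forecaster expected the chloro member to have the lower barrier, and it guessed a size for the gap.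

Here the level is ωB97M-V/def2-TZVP//B3LYP-D3(BJ)/def2-SVP in the gas phase, energies are told in electronic energy and a barrier is measured from the separated molecules, save where something else is named. The blind forecast that the chloro member would have the lower barrier holds: the barrier in electronic energy above the separated molecules at ωB97M-V/def2-TZVP//B3LYP-D3(BJ)/def2-SVP in the gas phase for the trifluoromethyl member, 26.7 kcal/mol, is higher than that for the chloro member, 24.3 kcal/mol. On the size of the gap, the blind forecast of 4.0 kcal/mol for the gap by which the chloro member would lie below the other, both barriers taken in electronic energy above the separated molecules at ωB97M-V/def2-TZVP//B3LYP-D3(BJ)/def2-SVP in the gas phase, came out 1.6 kcal/mol too large, which counts as a hit. With the trifluoromethyl group on C4, the barrier in electronic energy above the separated molecules at ωB97M-V/def2-TZVP//B3LYP-D3(BJ)/def2-SVP in the gas phase of the trifluoromethyl member lies 2.4 kcal/mol above that of the chloro member.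

In each member the reacting atoms form a ring of six atoms at the transition state, and the shape is exo. Charges are IAO charges and bond orders are Wiberg bond orders in the IAO basis, at B3LYP-D3(BJ)/def2-SVP. The changed group stands on C4. The bond to ask about next is C4-O6. The share of its change in bond order that C4-O6 has made at the transition state of the trifluoromethyl member, 38%, is larger than that at the transition state of the chloro member, 31%. At the transition state of the chloro member, C4-O6 is less advanced than C1-C7. For C1-C7 and the two carbons it joins, the two members are about the same in the share of its change in bond order that C1-C7 has made, the charge on C1 and the charge on C7, all at the transition state.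

Then the charges on the two ends of C4-O6. The charge on C4 at the transition state of the trifluoromethyl member, -0.04 e, is more negative than that at the transition state of the chloro member, -0.01 e. Beside that, the calculation has O6 with a charge of -0.45 e at the transition state of the chloro member and O6 with a charge of -0.43 e at the transition state of the trifluoromethyl member. The transition state is central in both members.

At the end of the step, the reaction energy in electronic energy between the separate, relaxed molecules of the two sides at ωB97M-V/def2-TZVP//B3LYP-D3(BJ)/def2-SVP in the gas phase for the trifluoromethyl member, -30.1 kcal/mol, is higher than that for the chloro member, -34.2 kcal/mol. For the two barriers once more, the barrier in electronic energy above the separated molecules at B3LYP-D3(BJ)/def2-SVP in the gas phase for the trifluoromethyl member, 19.6 kcal/mol, is higher than that for the chloro member, 18.0 kcal/mol.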